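Which bonds form and which break, and between which labelled atoms, in the step `C/[N:1]=[C:9](C(F)F)/[CH:5]=[C:3](/C)[O:8][C:2](C)=O>>C[N:1](/[C:9](C(F)F)=[CH:5]\[C:3](C)=[O:8])[C:2](C)=O`?

As drawn, from left to right, this step is a 1,5-shift of an acyl group from oxygen to nitrogen.

In the reactant, C2 is the carbonyl carbon of an acetyl group, and this group is bound to O8 as an ester. O8 stands on C3, an enol carbon that bears a methyl group. The carbon-carbon double bond of this enol ester lies between C3 and C5, and C5 bears one hydrogen. At the other end of the molecule lies an imine. N1 is its nitrogen and bears a methyl group, while C9 is its carbon and bears a difluoromethyl group. The reactant is open-chain, an imine and an enol ester in one molecule, and the atoms N1, C9, C5, C3 and O8 form the chain that links the nitrogen to the ester oxygen.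

The product is also open-chain, an enamide and a methyl ketone in one molecule. N1 is the nitrogen of a tertiary amide, and O8 is the ketone oxygen on C3. One bond is new: N1-C2 forms. One bond is gone: O8-C2 breaks. Along the chain the double bonds are redrawn. C3-O8 rises to a double bond, and C5-C3 drops to a single bond. C9-C5 rises to a double bond, and N1-C9 drops to a single bond.

The level is B3LYP-D3(BJ)/def2-SVP in the gas phase, for geometries and harmonic frequencies too; in this class one molecule becomes another; both reaction energies are differences between the reactant and the product, each at its lowest located minimum, product side less reactant side; free energies are for ideal gases at 298.15 K, each species at 1 atm.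

The electronic reaction energy of this step, -12.7 kcal/mol, becomes -11.6 kcal/mol in free energy: the correction amounts to +1.1 kcal/mol.

By itself the entropy term is +0.6 kcal/mol: no molecule is gained or lost, so little free motion is traded for vibration or back; the rest of the correction, +0.5 kcal/mol, is zero-point energy and thermal enthalpy.

Leaving the class aside and counting all 14,077 computed steps in which one molecule becomes another, none larger than 26 non-hydrogen atoms, the median of the corrections is 0.0 kcal/mol and four in five fall between -1.7 kcal/mol and +2.8 kcal/mol; a step of an unknown class can go by its electronic reaction energy alone, give or take 2.8 kcal/mol.

In this one class 156 steps are counted: median correction +1.4 kcal/mol, four fifths of them between +0.5 kcal/mol and +2.4 kcal/mol; the step told here stands inside that range.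

For a further step of the class: add 1.4 kcal/mol to its electronic reaction energy to obtain the one in free energy; margin 1.0 kcal/mol, as far as that range reaches from the median; the two margins come from how far the corrections scatter; the error of the level itself is in neither.

On this step the coarser rule adds nothing: -12.7 kcal/mol against -11.6 kcal/mol computed, 1.1 kcal/mol apart, inside the coarser rule's margin of 2.8 kcal/mol.

By the class's rule the estimate is -12.7 kcal/mol plus 1.4 kcal/mol, or -11.3 kcal/mol: a gap of 0.3 kcal/mol to the computed -11.6 kcal/mol, inside that rule's margin of 1.0 kcal/mol; on this step the class's rule is the closer of the two.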